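`FC(F)[C:4]#[N+:6][S-:2].CC[CH:9]=[C:3](C)C`

A difluoromethyl group sits on C4, an ethyl group and one hydrogen sit on C9, and two methyl groups sit on C3 in `FC(F)[C:4]#[N+:6][S-:2].CC[CH:9]=[C:3](C)C>>CC[C@@H:9]1[S:2][N:6]=[C:4](C(F)F)[C:3]1(C)C`. The step drawn here, read from left to right, is a 1,3-dipolar cycloaddition of a nitrile sulfide to an alkene.

What makes up the left side? The nitrile sulfide carries a three-atom chain, C4, N6 and S2, with a triple bond between C4 and N6. N6 has a formal positive charge and S2 a formal negative charge. The alkene has its double bond between C3 and C9.

What stands on the right side? One neutral molecule stands there, with a five-membered ring of three carbons, one nitrogen and one sulfur. The formal charges of N6 and S2 are gone. C3 now has four carbon neighbours, and C9 is a stereocentre, drawn with one configuration.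

Which bonds are new, and which are gone? C4-C3 forms at the carbon end of the chain, and S2-C9 forms at its sulfur end. These two new bonds close the ring. C4-N6 drops to a double bond, and C3-C9 drops to a single bond. No pair of atoms loses its bond altogether.

The geometries come from B3LYP-D3(BJ)/def2-SVP and stay the same at both levels; reaction energies are differences between the separate, relaxed molecules of the two sides; the comparison is of electronic energies in the gas phase. This step's reaction energy is -55.6 kcal/mol at M06-2X/def2-TZVP and -60.9 kcal/mol at ωB97M-V/def2-TZVP: a shift of -5.3 kcal/mol. Over 792 counted steps of this class, the shift has its median at -6.0 kcal/mol; -6.6 kcal/mol to -5.3 kcal/mol holds eight of ten; among those counted, this step lies at the upper end of that span. On a further step of the class, take 6.0 kcal/mol off the value at M06-2X/def2-TZVP, and the result estimates its reaction energy at ωB97M-V/def2-TZVP; the margin is 0.7 kcal/mol, as far as that span reaches from the median; it is the shift's spread that the margin measures: how near either level comes to the true value is another matter. Worked on this step, -55.6 kcal/mol less 6.0 kcal/mol makes -61.6 kcal/mol; the value computed at ωB97M-V/def2-TZVP is -60.9 kcal/mol; the difference, 0.7 kcal/mol, is inside the margin.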